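`C[CH:4]=[CH2:1].C=[CH:7][N:3](N)O`

The ring in which the bonds change holds four atoms at the saddle point, C1, C4, C7 and N3, and the reaction as drawn is `C[CH:4]=[CH2:1].C=[CH:7][N:3](N)O>>C=[CH:7][CH:4](C)[CH2:1][N:3](N)O`. A class here gathers steps in which the same bonds change; in this step a carbon-carbon bond forms, a carbon-nitrogen bond forms, a carbon-nitrogen bond breaks and a carbon-carbon double bond becomes a single bond; its fellow members are steps that start from two molecules, from a public data set, recomputed here. The sorting looks at the changing bonds and at which of them share an atom, at nothing beyond in the molecules; the members hold up to 10 non-hydrogen atoms. One molecule is propene, `C[CH:4]=[CH2:1]`: C1 is its methylene end, C4 is the inner alkene carbon, and C4 carries the methyl group and one hydrogen. The other molecule, `C=[CH:7][N:3](N)O`, has three groups on N3: an amino group, a hydroxyl group and a vinyl group. C7 is the vinyl carbon bonded to N3, and it bears one hydrogen and a double bond to a terminal methylene. C1-N3 forms, joining the methylene end of propene to the nitrogen. C4-C7 forms, joining the inner alkene carbon to the vinyl carbon. N3-C7 breaks, parting the vinyl group from the nitrogen. C4-C1 drops to a single bond. In the product C4 is a saturated carbon bearing the methyl group, one hydrogen, C1 and the vinyl group through C7, and C1 is a methylene link to N3. In this class two molecules meet at the saddle point; its barriers here are measured from the separated molecules, at B3LYP-D3(BJ)/def2-SVP, gas phase, on that level's own geometries and harmonic frequencies. The zero-point energy is the vibrational energy left at absolute zero; the saddle point's share less the starting point's is added to the electronic barrier. This step's barrier is 56.3 kcal/mol in electronic energy and 57.0 kcal/mol with zero-point energy: a correction of +0.7 kcal/mol. 210 of this class's steps give a median correction of +1.1 kcal/mol; their middle four fifths span +0.3 kcal/mol to +1.9 kcal/mol; the step told here lies inside that range. With only the electronic barrier of a further step in hand: add 1.1 kcal/mol, keep 0.8 kcal/mol as margin; at least four of five counted steps lay inside. The rule's answer for this step is 57.4 kcal/mol, the calculated barrier 57.0 kcal/mol; they part by 0.4 kcal/mol: inside the margin.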